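Two copies of one ketene, each with a thienyl group on its terminal carbon, bound through the ring carbon next to sulfur: `O=[C:1]=[CH:5]c1cccs1.C(c1cccs1)=[C:7]=[O:8]>>O=[C:1]1[C@H:5](c2cccs2)/[C:7](=C\c2cccs2)[O:8]1`. As drawn, from left to right, this step is a [2+2] cycloaddition of two ketenes to a 4-alkylidene beta-lactone (the diketene type).

The labels give the two copies different roles. In the left ketene, `O=[C:1]=[CH:5]c1cccs1`, C1 is the central carbon, double-bonded to its oxygen and to C5. C5 is the terminal carbon and bears one hydrogen and the thienyl group, which therefore sits directly on a reacting atom. In the right ketene, `C(c1cccs1)=[C:7]=[O:8]`, C7 is the central carbon and O8 is its oxygen. C7 is also double-bonded to an unlabelled terminal carbon, which bears one hydrogen and the other thienyl group. On this side the thienyl group sits one atom away from C7, on a carbon with no bond on the list of changes.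

The left ketene reacts at C5-C1, the right ketene at C7-O8. Two bonds form: C5-C7 joins the terminal carbon of the left ketene to the central carbon of the right one, and C1-O8 joins the central carbon of the left ketene to the oxygen of the right one. C5-C1 drops to a single bond, and C7-O8 drops to a single bond. Neither of them breaks.

The product, `O=[C:1]1[O:8]/[C:7](=C/c2cccs2)[C@H:5]1c1cccs1`, holds a four-membered ring with one oxygen in it. C1 now bears that ring oxygen, O8, beside its carbonyl oxygen. C5 is now a stereocentre, and C7 carries the exocyclic double bond to the thienyl-bearing carbon.

B3LYP-D3(BJ)/def2-SVP, gas phase, for energies, geometries and harmonic frequencies alike; in this class two molecules meet at the saddle point, and both barriers count from the separated molecules. The energy that vibrations keep at absolute zero, the zero-point energy, differs between starting point and saddle point: that difference is added. 16.1 kcal/mol in electronic energy, 17.3 kcal/mol with zero-point energy: a correction of +1.2 kcal/mol. In the 272 reactions counted for this class the median correction is +1.3 kcal/mol, four in five from +0.8 kcal/mol to +1.9 kcal/mol. For a further reaction of the class: its electronic barrier plus 1.3 kcal/mol, margin 0.6 kcal/mol: enough in at least four of five counted reactions. Here: 17.4 kcal/mol by the sum, 17.3 kcal/mol by the calculation: 0.1 kcal/mol apart, inside the margin.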